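`O=[S:4](C1CC1)C1CC1.C[C:6](=[O:1])[O:2][OH:5]`

In the sulfoxide, S4 carries two three-membered carbon rings and one doubly bonded oxygen. In the peracid, C6 bears a methyl group, the doubly bonded O1 and the singly bonded O2, and O2 is joined to O5, which carries H5. As drawn, the reaction is `O=[S:4](C1CC1)C1CC1.C[C:6](=[O:1])[O:2][OH:5]>>O=[S:4](C1CC1)(C1CC1)=[O:5].C[C:6]([OH:1])=[O:2]`. As drawn, from left to right, this step is an oxidation of a sulfoxide to a sulfone by a peracid.

Reading one side against the other, S4-O5 forms and H5-O1 forms, while O5-H5 breaks and O5-O2 breaks. O5 stands in three of these four bonds, and H5 passes from O5 to O1. On the acid side, C6-O1 drops to a single bond and O2-C6 rises to a double bond. The two three-membered rings on S4 and the methyl group on C6 are drawn alike on both sides. The drawing leaves open how high the barrier stands, where the transition state lies and in what sequence the four bonds change.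

By bond order is meant the Wiberg bond order in the IAO basis. What follows is electronic energy at B3LYP-D3(BJ)/def2-SVP in the gas phase wherever nothing else is named, with each barrier counted from the complex of the two partners.

Two atoms to look at are S4 and O5, which the drawing joins only on the product side. 1% into the stretch of the path in which the bonds change, the electronic energy at B3LYP-D3(BJ)/def2-SVP in the gas phase stands at 6.9 kcal/mol above the complex of the two partners; S4-O5 is 2.47 Å long (bond order 0.08), H5-O1 is 1.78 Å long (0.09), O5-H5 is 0.99 Å long (0.75), O5-O2 is 1.48 Å long (0.88).

Where does the transition state lie? The transition state comes at 31% of the stretch of the path in which the bonds change. The climb to it comes out as an 11.0 kcal/mol barrier in electronic energy above the complex of the two partners at B3LYP-D3(BJ)/def2-SVP in the gas phase. Beside this value stands a 20.7 kcal/mol barrier in electronic energy above the complex of the two partners at ωB97M-V/def2-TZVP//B3LYP-D3(BJ)/def2-SVP in the gas phase.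

How far have the four bonds come at that point? The four forming and breaking bonds have made 20% of their change in bond order at the transition state, on average: by that measure (under 40% early, over 60% late) it is early; where it lies on the way, in per cent of the stretch, is another measure. Of S4-O5 and O5-O2, which has come further at the transition state? At the transition state, S4-O5 is less advanced than O5-O2. How does O5-O2 stand against the two bonds at H5 there? At the transition state, O5-O2 is further along than H5-O1, and at the transition state, O5-O2 is further along than O5-H5. And S4-O5 against O5-H5? S4-O5 is further along than O5-H5 at the transition state.

Do the four bonds change together or one after the other? Along the path O5-O2 changes before S4-O5. Along the path O5-H5 lags behind S4-O5, and along the path H5-O1 and O5-H5 change together. Around O5, O5-O2 reaches half of its change at 37% of the stretch of the path in which the bonds change, and S4-O5 reaches half of its change at 59% of that stretch. At H5, H5-O1 reaches half of its change at 86% of that stretch, and O5-H5 reaches half of its change at 87% of that stretch. Along the path the bonds change in one stage.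

H5 is the atom to look at now, with its bonds to O5 and O1. 73% into the stretch of the path in which the bonds change, the electronic energy at B3LYP-D3(BJ)/def2-SVP in the gas phase stands at 1.4 kcal/mol below the complex of the two partners; S4-O5 is 1.82 Å long (bond order 0.68), H5-O1 is 1.55 Å long (0.24), O5-H5 is 1.08 Å long (0.61), O5-O2 is 2.16 Å long (0.14).

The point at 73% of that stretch is not the path's end: its energy stands 64.9 kcal/mol above the minimum at the product end of the path. The calculation gives a -66.3 kcal/mol reaction energy in electronic energy between the minima at the two ends of the path at B3LYP-D3(BJ)/def2-SVP in the gas phase. Oxidised sulfur needs a larger basis than def2-SVP. On the same geometries the more reliable ωB97M-V/def2-TZVP gives this step a reaction energy of -79.5 kcal/mol.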